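Which groups sit at the reacting atoms? In `O=[S@@:3]1[CH2:8][CH:1]=[CH:9][C@@H:5](c2ccncc2)[O:7]1>>O=[S:3]=[O:7].c1cc(/[CH:5]=[CH:9]/[CH:1]=[CH2:8])ccn1`, the left side is a six-membered ring of S3, C8, C1, C9, C5 and O7. C5 carries a pyridine ring and is bound to O7. S3 carries a doubly bound oxygen outside the ring and is bound to O7 and to C8, a methylene end. C1 and C9 share the ring's double bond.

What must change? C8-S3 breaks and C5-O7 breaks. C1-C9 drops to a single bond. C8-C1 rises to a double bond, and C9-C5 rises to a double bond. O7-S3 rises to a double bond as well. The molecules that leave are `O=S=O` and the diene `C=C/C=C/c1ccncc1`.

As drawn, from left to right, this step is a retro-hetero-Diels-Alder loss of sulfur dioxide from a sultine to a diene.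

What would one expect from these structures? The forecaster reasoned that a sultine should be fragile. It reasoned that the pyridine ring on C5 should delocalize the partial charge or radical character developing there. The forecaster expected this to bring the barrier below that of an unsubstituted sultine. The forecaster expected the new double bond at C5 to be conjugated with the pyridine ring and with the other double bond. That conjugation should stabilize the diene and pull the reaction energy toward thermoneutral. The forecaster concluded that the products should lie slightly above the sultine.

How high is the barrier? Unless something else is named, an energy here is an electronic energy at ωB97M-V/def2-TZVP on geometries from B3LYP-D3(BJ)/def2-SVP in the gas phase, and a barrier is counted from the reactant at its lowest located minimum. The calculation finds a barrier in electronic energy above the reactant at its lowest located minimum at ωB97M-V/def2-TZVP//B3LYP-D3(BJ)/def2-SVP in the gas phase that comes to 22.3 kcal/mol. The blind forecast of 19.0 kcal/mol for the barrier in electronic energy above the reactant at its lowest located minimum at ωB97M-V/def2-TZVP//B3LYP-D3(BJ)/def2-SVP in the gas phase was 3.3 kcal/mol too low.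

From where can the count start? The path has a minimum of its own at the reactant end, and from that point the climb comes out as a barrier in electronic energy above the minimum at the reactant end of the path at ωB97M-V/def2-TZVP//B3LYP-D3(BJ)/def2-SVP in the gas phase that comes to 22.3 kcal/mol.

What do other levels give on the same geometries? The barrier in electronic energy above the reactant at its lowest located minimum in the gas phase, always with the saddle point and the minima on both sides as optimised at B3LYP-D3(BJ)/def2-SVP, comes to 16.6 kcal/mol at B3LYP-D3(BJ)/def2-SVP, 15.2 kcal/mol at B3LYP-D3(BJ)/6-31G(d), 25.0 kcal/mol at M06-2X/6-311+G(d,p), 22.5 kcal/mol at M06-2X/def2-TZVP and 22.3 kcal/mol at ωB97M-V/def2-TZVP.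

How large is each shift against the level of the geometries? Each level is taken in turn. Set against B3LYP-D3(BJ)/def2-SVP, B3LYP-D3(BJ)/6-31G(d)//B3LYP-D3(BJ)/def2-SVP lowers the barrier, counted from the reactant at its lowest located minimum, by 1.4 kcal/mol, both in electronic energy in the gas phase. Set against B3LYP-D3(BJ)/def2-SVP, M06-2X/def2-TZVP//B3LYP-D3(BJ)/def2-SVP raises the barrier, counted from the reactant at its lowest located minimum, by 5.9 kcal/mol, both in electronic energy in the gas phase. Set against B3LYP-D3(BJ)/def2-SVP, M06-2X/6-311+G(d,p)//B3LYP-D3(BJ)/def2-SVP raises the barrier, counted from the reactant at its lowest located minimum, by 8.4 kcal/mol, both in electronic energy in the gas phase.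

Where does the step lead? The path ends with a 4.5 kcal/mol reaction energy in electronic energy between the minima at the two ends of the path at ωB97M-V/def2-TZVP//B3LYP-D3(BJ)/def2-SVP in the gas phase. The calculation also reports a 4.2 kcal/mol reaction energy in electronic energy between the minima at the two ends of the path at B3LYP-D3(BJ)/def2-SVP in the gas phase. Beside these stands a 5.8 kcal/mol reaction energy in electronic energy between the separate, relaxed molecules of the two sides at ωB97M-V/def2-TZVP//B3LYP-D3(BJ)/def2-SVP in the gas phase. The blind forecast of 4.0 kcal/mol for the reaction energy in electronic energy between the separate, relaxed molecules of the two sides at ωB97M-V/def2-TZVP//B3LYP-D3(BJ)/def2-SVP in the gas phase was 1.8 kcal/mol too low, which counts as a hit.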